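In `CC(C)(C)[N:7]=[N+:3]=[N-:6].C[C:8]([N+](=O)[O-])=[CH2:4]>>CC(C)(C)[N:7]1[N:3]=[N:6][CH2:4][C@@:8]1(C)[N+](=O)[O-]` two bonds have to be made, N7-C8 and N6-C4. No drawn bond is broken outright. C8-C4 drops to a single bond, and N7-N3 drops to a single bond. The product as drawn holds a five-membered ring of N7, N3, N6, C4 and C8, with the nitro group and the methyl group on C8 and the tert-butyl group on N7.

As drawn, from left to right, this step is a 1,3-dipolar cycloaddition of an azide to an alkene.

The saddle point of this step and the minima on both sides were optimised at B3LYP-D3(BJ)/def2-SVP in gas phase. At that saddle point the reacting atoms form a ring of five atoms. Every other level named below is a single point on those structures.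

How high is the barrier where the structures were found? Energies are given in electronic energy at B3LYP-D3(BJ)/def2-SVP in the gas phase and a barrier is counted from the separated molecules, unless something else is named. The step has a barrier of 10.4 kcal/mol above the separated molecules, in electronic energy at B3LYP-D3(BJ)/def2-SVP in the gas phase.

What do the two other levels on the same basis set give for this saddle point? One of them gives a barrier of 19.4 kcal/mol above the separated molecules, in electronic energy at B3LYP/def2-SVP//B3LYP-D3(BJ)/def2-SVP in the gas phase. The other gives a barrier of 13.9 kcal/mol above the separated molecules, in electronic energy at ωB97X-D/def2-SVP//B3LYP-D3(BJ)/def2-SVP in the gas phase.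

And the two levels on the other basis set? The first of these single points gives a barrier of 19.9 kcal/mol above the separated molecules, in electronic energy at M06-2X/def2-TZVP//B3LYP-D3(BJ)/def2-SVP in the gas phase. The second comes to a barrier of 17.7 kcal/mol above the separated molecules, in electronic energy at ωB97M-V/def2-TZVP//B3LYP-D3(BJ)/def2-SVP in the gas phase.

What does each level say of the product side? The same order of levels serves here. The step carries a -25.6 kcal/mol reaction energy between the separate, relaxed molecules of the two sides, in electronic energy at B3LYP-D3(BJ)/def2-SVP in the gas phase. Next comes a -15.9 kcal/mol reaction energy between the separate, relaxed molecules of the two sides, in electronic energy at B3LYP/def2-SVP//B3LYP-D3(BJ)/def2-SVP in the gas phase. Then stands a -32.7 kcal/mol reaction energy between the separate, relaxed molecules of the two sides, in electronic energy at ωB97X-D/def2-SVP//B3LYP-D3(BJ)/def2-SVP in the gas phase. On the other basis set the calculation has a -24.3 kcal/mol reaction energy between the separate, relaxed molecules of the two sides, in electronic energy at M06-2X/def2-TZVP//B3LYP-D3(BJ)/def2-SVP in the gas phase. The final single point yields a -28.0 kcal/mol reaction energy between the separate, relaxed molecules of the two sides, in electronic energy at ωB97M-V/def2-TZVP//B3LYP-D3(BJ)/def2-SVP in the gas phase.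

How far, then, does each barrier stand from the one at the geometry's own level? Taking the levels in the same order, set against B3LYP-D3(BJ)/def2-SVP, B3LYP/def2-SVP//B3LYP-D3(BJ)/def2-SVP raises the barrier, counted from the separated molecules, by 9.0 kcal/mol; both barriers are in electronic energy in the gas phase. For the next level on that basis set, set against B3LYP-D3(BJ)/def2-SVP, ωB97X-D/def2-SVP//B3LYP-D3(BJ)/def2-SVP raises the barrier, counted from the separated molecules, by 3.5 kcal/mol; both barriers are in electronic energy in the gas phase. Turning to the other basis set, set against B3LYP-D3(BJ)/def2-SVP, M06-2X/def2-TZVP//B3LYP-D3(BJ)/def2-SVP raises the barrier, counted from the separated molecules, by 9.5 kcal/mol; both barriers are in electronic energy in the gas phase. For the final level, set against B3LYP-D3(BJ)/def2-SVP, ωB97M-V/def2-TZVP//B3LYP-D3(BJ)/def2-SVP raises the barrier, counted from the separated molecules, by 7.3 kcal/mol; both barriers are in electronic energy in the gas phase.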